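The forecaster pictured a chain of four carbons facing a carbon-nitrogen double bond. The drawing is `C[C:2](=[CH2:1])[C:6](F)=[CH2:9].C/[N:8]=[CH:4]/c1ccncc1>>C[C:2]1=[C:6](F)[CH2:9][N:8](C)[C@@H:4](c2ccncc2)[CH2:1]1`. As drawn, from left to right, this step is a hetero-Diels-Alder reaction of a diene with a heterodienophile. Partner A is `[CH2:1]=[C:2](C)[C:6](=[CH2:9])F`, which bears C1, C2, C6 and C9, and partner B is `C/[N:8]=[CH:4]/c1ccncc1`, which bears C4 and N8. On C2 of partner A sits a methyl group, and on C6 a fluorine. In partner B, C4 carries the pyridyl ring and N8 a methyl group. Two new bonds close a ring of six atoms in the product, C1-C4 and C9-N8. In that same drawing C2-C6 rises to a double bond, while C1-C2 and C6-C9 drop to single bonds. C4-N8 drops to a single bond as well.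

The forecaster reasoned that the methyl group should make the diene slightly more nucleophilic. The forecaster thought that the pyridyl ring should leave C4 the most electrophilic site. It reasoned that the diene end C1 should therefore pair with C4. The forecaster expected that bond to be the tighter of the two at the transition state. The forecaster expected C9-N8 to stay noticeably longer, as a link from the end beside the fluorine-bearing carbon to the less electrophilic nitrogen. The forecaster argued that a neutral imine without a catalyst should react with a mildly activated diene only over a real barrier. The forecaster pictured the transition state about midway between the separated reactants and the ring-closed product, with one bond advanced and the other still long.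

The calculation follows the endo arrangement, in which the reacting atoms form a ring of six atoms at the transition state. Take the new carbon-carbon bond: the optimised structure has C1-C4 at 2.24 Å at the transition state. The forecast of 2.15 Å for C1-C4 turned out 0.09 Å too short, which counts as a hit. The bond to nitrogen is the next question, and the same structure has C9-N8 at 1.99 Å. The forecast of 2.45 Å for C9-N8 turned out 0.46 Å too long. For scale, the finished ring has C1-C4 at 1.55 Å at the product end of the path and C9-N8 at 1.45 Å.

How far have the bonds come? By bond order is meant the Wiberg bond order in the IAO basis, by charge the IAO charge, at B3LYP-D3(BJ)/def2-SVP. The two new bonds stand at a bond order of 0.36 for C1-C4 at the transition state and a bond order of 0.48 for C9-N8. Along the chain of partner A the structure shows a bond order of 1.36 for C2-C6, a bond order of 1.42 for C1-C2 and a bond order of 1.37 for C6-C9. Partner B keeps a bond order of 1.44 for C4-N8. C1-C4 stands at 37% of its change in bond order, and C9-N8 stands at 48% of its change in bond order. On average the two forming bonds stand at 42% of their change in bond order. The calculation also returns a synchronicity of 0.87 at the transition state. The blind forecast that the transition state would be central holds: the transition state is central. The path runs in one stage.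

Next comes the flow of charge between the two molecules: partner A has given up 0.07 e of charge at the transition state, and partner B has taken up 0.07 e of charge at the transition state. The frontier orbitals stand beside that: the gap from the HOMO of partner B to the LUMO of partner A at B3LYP-D3(BJ)/def2-SVP, 6.1 eV, is larger than the gap from the HOMO of partner A to the LUMO of partner B at B3LYP-D3(BJ)/def2-SVP, 4.8 eV.

The cost of reaching this structure needs an energy scale. The level is ωB97M-V/def2-TZVP//B3LYP-D3(BJ)/def2-SVP in the gas phase, the energies are given in electronic energy and a barrier is counted from the separated molecules, unless something else is named. Bending each partner into its transition-state shape has a price, and the electronic distortion energy of partner B at B3LYP-D3(BJ)/def2-SVP in the gas phase, 10.0 kcal/mol, is smaller than that of partner A, 27.4 kcal/mol. Against that price stands an electronic interaction energy of -18.2 kcal/mol between the two distorted partners at the transition state at B3LYP-D3(BJ)/def2-SVP in the gas phase. The 27.4 kcal/mol of electronic energy to distort partner A, the 10.0 kcal/mol of electronic energy to distort partner B and the electronic interaction energy of -18.2 kcal/mol between them add up to the barrier of 19.2 kcal/mol in electronic energy above the separated molecules at B3LYP-D3(BJ)/def2-SVP in the gas phase. From one end of the step to the other, the calculation has a reaction energy of -32.7 kcal/mol in electronic energy between the separate, relaxed molecules of the two sides at ωB97M-V/def2-TZVP//B3LYP-D3(BJ)/def2-SVP in the gas phase. For the climb itself there is a barrier that comes to 26.2 kcal/mol in electronic energy above the separated molecules at ωB97M-V/def2-TZVP//B3LYP-D3(BJ)/def2-SVP in the gas phase. The blind forecast of 27.0 kcal/mol for the barrier in electronic energy above the separated molecules at ωB97M-V/def2-TZVP//B3LYP-D3(BJ)/def2-SVP in the gas phase turned out 0.8 kcal/mol too high, which counts as a hit.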